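In `C[N+:5](=[CH2:3])[C-:2](C#N)[C:8](C1OCCO1)=[O:7]>>C[N:5]1[CH2:3][O:7][C:8](C2OCCO2)=[C:2]1C#N`, the bond that has to be made is C3-O7, between the methylene carbon and the carbonyl oxygen. The step drawn here, read from left to right, is a ring closure of an acyl azomethine ylide to a 4-oxazoline. The left side is one open-chain molecule, in which the atoms C3, N5, C2, C8 and O7 lie in a row, with the methylene carbon C3 at one end and the carbonyl oxygen O7 at the other. It bears two formal charges: the positive one stands on N5 and the negative one on C2. The new bond C3-O7 joins the two ends of that row. The right side is again one molecule, now neutral as drawn, with a five-membered ring made up of N5, C3, O7, C8 and C2. No bond is lost outright. N5-C3 drops to a single bond, and C8-O7 drops to a single bond as well, which turns the carbonyl oxygen O7 into a ring oxygen. C2-C8 rises to a double bond inside the new ring. Neither formal charge remains on the right side. Three groups sit at the reacting atoms: C2 carries the cyano group, C8 carries a dioxolane ring, joined through the carbon between its two oxygens, and N5 carries a methyl group. Each reaction energy is the difference between the reactant and the product, each at its lowest located minimum: what the product side has, less what the reactant side has; the class is one in which one molecule becomes another; the level is B3LYP-D3(BJ)/def2-SVP in the gas phase, for geometries and harmonic frequencies too. For this step the calculation gives a reaction energy of -1.8 kcal/mol in electronic energy and of -0.8 kcal/mol with zero-point energy: its correction is +1.0 kcal/mol. Zero-point energy is what vibrations hold even at absolute zero, and the correction is its change from the reactant side to the product side; the number of molecules stays the same, so no free motion is traded for vibration: the correction comes from vibrations that have grown stiffer or softer. Over 17,607 computed steps of every class in which one molecule becomes another (up to 26 non-hydrogen atoms), the corrections have their median at 0.0 kcal/mol; -0.9 kcal/mol to +1.9 kcal/mol holds four in five; a step of an unknown class can go by the rule by the count of molecules: its electronic reaction energy alone, with a margin of 1.9 kcal/mol. Among 55 counted steps of this class the median correction is +1.1 kcal/mol; +0.9 kcal/mol to +1.3 kcal/mol holds four in five; this step's own correction lies inside that range. The class's own rule puts the reaction energy with zero-point energy of a further step of the class at its electronic reaction energy plus 1.1 kcal/mol, margin 0.2 kcal/mol, and at least four in five of the counted corrections lie that near the median; neither margin says how accurate a reaction energy is at this level: each measures the spread of the correction. This step by the count of molecules: -1.8 kcal/mol unchanged, against -0.8 kcal/mol from the calculation, a gap of 1.0 kcal/mol, inside the count's margin of 1.9 kcal/mol. By the class's median, -1.8 kcal/mol plus 1.1 kcal/mol, the estimate for this step is -0.7 kcal/mol: a gap of 0.1 kcal/mol to the computed -0.8 kcal/mol, inside the class's margin of 0.2 kcal/mol; of the two the class's rule lands nearer.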